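Bonds to account for in `CCc1ccc([N:9]2[CH2:5][C:8]2(C#N)C#N)cc1>>CCc1ccc([N+:9](=[CH2:5])[C-:8](C#N)C#N)cc1`: C8-C5 breaks, N9-C5 rises to a double bond, and no new bond forms between atoms that were apart. That is the whole list for this step, so I keep it in front of me while reading the two sides.

Left side: a three-membered ring of N9, C5 and C8. N9 carries the phenyl ring, which has an ethyl group para to the nitrogen. C5 is a methylene carbon with two hydrogens. C8 carries two cyano groups and no hydrogen. All three ring atoms are neutral as drawn.

Right side: the ring is gone. C5 and C8 are joined through N9 alone, in an open chain of three atoms, C5, N9, C8. N9 has a formal positive charge and C8 a formal negative charge, while the molecule as a whole stays neutral. C5 keeps its two hydrogens and is a methylene end on a double bond to N9.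

Neighbour count, as a check on my reading: C5 has four neighbours on the left (N9, C8, two hydrogens) and three on the right. C8 has four on the left and three on the right, namely N9 and the two cyano carbons. N9 has three on both sides.

Arrow bookkeeping from the drawings: the electron pair of the ring bond between the two carbons ends up as the lone pair on C8, and the lone pair on N9 becomes the second bond to C5. The phenyl ring, the ethyl group and both cyano groups are drawn unchanged. Same atoms on each side: one molecule opens its ring, with no partner involved.

What does it cost to pass the saddle point between these two ends?

Each number in a solvent rests on single points at the gas-phase geometries, in electronic energy at B3LYP-D3(BJ)/def2-SVP, and is set against the gas phase; the barrier is counted from the minimum at the reactant end of the path; up to 0.5 kcal/mol counts as about the same. For this ring opening, the calculation arrives at a barrier of 24.1 kcal/mol in the gas phase. For acetonitrile, the conductor-like model lowers the barrier by 2.0 kcal/mol; SMD lowers it by 1.8 kcal/mol. For toluene, the conductor-like model lowers the barrier by 0.9 kcal/mol; SMD lowers it by 1.2 kcal/mol. Acetonitrile leaves the barrier 1.1 kcal/mol below where toluene leaves it, both in the conductor-like model. The charges are IAO charges. The labelled atoms are C5, the methylene carbon, C8, the carbon with the two cyano groups, and N9, the ring nitrogen bearing the phenyl ring; at them C8-C5 breaks and N9-C5 rises to a double bond. The labelled atoms bear 0.14 e less charge, whatever its sign, at the transition state than at the reactant end of the path. Of every 100 steps computed alike whose labelled atoms bear over 0.10 e less charge, signs aside, at the transition state, acetonitrile in the conductor-like model lowers the barrier in 31, leaves it about the same in 35 and raises it in 34: this step is one of the 31 with the lower barrier; in SMD acetonitrile lowers this step's barrier. This step's gas-phase barrier is better taken from ωB97M-V/def2-TZVP, which on the same geometries gives 32.1 kcal/mol.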